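`CC[C:5](C)=[N+:7]=[N-:8].CO[C:4]#[C:6]C`

Notes on the diazo pair. Both reactions start from the same diazo compound, `CC[C:5](C)=[N+:7]=[N-:8]`: C5 carries an ethyl and a methyl group, and N7 and N8 run out from it as the diazo unit. The alkyne partner has a methyl group on C6. The one change sits on C4, the other alkyne carbon: a methoxy group in `C[C:6]#[C:4]OC`, a trifluoromethyl group in `C[C:6]#[C:4]C(F)(F)F`. Two bonds form, C5-C6 and N8-C4, and a five-membered ring closes through C5, N7, N8, C4 and C6. So the varied group stands directly on an atom that gains a bond, and C6, the partner of C5, is its neighbour.

What would the change do? The forecaster reasoned that the two alkyl groups on C5 would make the diazo partner strongly nucleophilic and that the barrier would track how electron-poor the alkyne was. The forecaster expected the trifluoromethyl group to pull the empty orbital of the alkyne down and shrink the frontier gap. It reasoned that the methoxy group would donate into the triple bond and raise that orbital. The forecaster thought the donor would also push electron density toward C6, the carbon that C5 must attack. The forecaster concluded that the trifluoromethyl member would have the lower barrier and guessed a size for the gap.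

What follows is electronic energy at ωB97M-V/def2-TZVP on geometries from B3LYP-D3(BJ)/def2-SVP in the gas phase wherever nothing else is named, with each barrier counted from the complex of the two partners. On the order of the two members, the blind forecast that the trifluoromethyl member would have the lower barrier holds: the barrier in electronic energy above the complex of the two partners at ωB97M-V/def2-TZVP//B3LYP-D3(BJ)/def2-SVP in the gas phase for the methoxy member, 18.8 kcal/mol, is higher than that for the trifluoromethyl member, 12.9 kcal/mol. The blind forecast of 5.0 kcal/mol for the gap by which the trifluoromethyl member would lie below the other, both barriers taken in electronic energy above the complex of the two partners at ωB97M-V/def2-TZVP//B3LYP-D3(BJ)/def2-SVP in the gas phase, came out 0.9 kcal/mol too small, which counts as a hit.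

Member against member, the barrier in electronic energy above the complex of the two partners at ωB97M-V/def2-TZVP//B3LYP-D3(BJ)/def2-SVP in the gas phase of the methoxy member lies 5.9 kcal/mol above that of the trifluoromethyl member. The geometry's own level gives a 17.2 kcal/mol barrier in electronic energy above the complex of the two partners at B3LYP-D3(BJ)/def2-SVP in the gas phase for the methoxy member. Beside it stands a 12.6 kcal/mol barrier in electronic energy above the complex of the two partners at B3LYP-D3(BJ)/def2-SVP in the gas phase for the trifluoromethyl member. Both paths end in the five-membered ring, and the reaction energy in electronic energy between the minima at the two ends of the path at ωB97M-V/def2-TZVP//B3LYP-D3(BJ)/def2-SVP in the gas phase for the methoxy member, -66.5 kcal/mol, is lower than that for the trifluoromethyl member, -59.2 kcal/mol.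

Now the transition states. In each member the reacting atoms form a ring of five atoms. By bond order is meant the Wiberg bond order in the IAO basis, by charge the IAO charge, at B3LYP-D3(BJ)/def2-SVP. The transition state is early in both members. The question for the two forming bonds is how far each has come, N8-C4 on the carbon with the varied group and C5-C6 on its neighbour. The two members are about the same in the share of its change in bond order that C5-C6 has made, the share of its change in bond order that N8-C4 has made and the charge on C5, all at the transition state.

What remains is the charge on C4, C6 and N8. C4 carries the varied group: the charge on C4 at the transition state of the trifluoromethyl member, -0.16 e, is more negative than that at the transition state of the methoxy member, 0.08 e. On the neighbouring C6, the charge on C6 at the transition state of the trifluoromethyl member, -0.03 e, is more positive than that at the transition state of the methoxy member, -0.17 e. N8 is the atom that closes onto C4: the charge on N8 at the transition state of the trifluoromethyl member, -0.09 e, is more positive than that at the transition state of the methoxy member, -0.15 e.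

Does the charge on N8 go along with the barrier in this pair?

In this pair the lower barrier in electronic energy above the complex of the two partners at ωB97M-V/def2-TZVP//B3LYP-D3(BJ)/def2-SVP in the gas phase goes with the less negative charge on N8 at the transition state.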